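In `Cl/[CH:2]=[CH:4]\[CH:5]=[CH2:9].O=C1C=C(Cl)C(=O)[CH:7]=[CH:1]1>>O=C1C=C(Cl)C(=O)[C@H:7]2[CH2:9][CH:5]=[CH:4][C@H:2](Cl)[C@@H:1]12`, the bonds to be made are C9-C7 and C2-C1, and no atom leaves its partner. As drawn, from left to right, this step is a Diels-Alder reaction. The first molecule on the left is an open chain of four carbons, with double bonds C4-C2 and C9-C5 joined through the single bond C5-C4. Chlorine sits on the chain end C2, drawn cis to C5 across C4-C2, and the other end, C9, carries two hydrogens. The second molecule is a chlorinated benzoquinone, a six-membered ring with two carbonyl groups. Its C7-C1 double bond lies between the two carbonyl carbons, and C7 and C1 each carry one hydrogen. The ring's chlorine stands on its other double bond. The right side holds one bicyclic molecule: C9-C7 and C2-C1 are the new bonds, and C7, C9, C5, C4, C2 and C1 make a new six-membered ring, fused to the first ring along C7-C1. C4-C2, C9-C5 and C7-C1 each drop to a single bond, and C5-C4 rises to a double bond. C9 links C7 and C5. C2 carries chlorine and one hydrogen, and it is a stereocentre, as are C7 and C1. By reaction energy is meant the difference between the separate, relaxed molecules of the two sides; electronic energies in the gas phase are used throughout; one set of geometries, optimised at B3LYP-D3(BJ)/def2-SVP, serves both levels. This step's reaction energy reads -32.9 kcal/mol at B3LYP/def2-SVP and -43.3 kcal/mol at B3LYP-D3(BJ)/def2-SVP; that is a shift of -10.4 kcal/mol. In this class, with 4,069 steps counted, the shift has its median at -9.3 kcal/mol; -11.3 kcal/mol to -7.7 kcal/mol holds eight of ten; this step is among those counted and lies inside that span. With a further step of this class in hand, the class's rule gives that step's reaction energy at B3LYP-D3(BJ)/def2-SVP as the one at B3LYP/def2-SVP less 9.3 kcal/mol, give or take 2.0 kcal/mol, as far as that span reaches from the median; the margin is on the shift between the two levels alone, not on how accurate either level is. Applied to this step, the rule turns -32.9 kcal/mol into -42.2 kcal/mol (less 9.3 kcal/mol); the calculation at B3LYP-D3(BJ)/def2-SVP has -43.3 kcal/mol; the two values lie 1.1 kcal/mol apart, inside the margin.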